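Every bond stays in place across this step, and one drawing serves for both the start and the end: `c1(c(cc(cc1)CN1CC(C(O)=O)C1)F)-c1sc2c[c:7]([C:2](=[O:4])[N:6]3[CH2:3]SC[CH2:5]3)[cH:1]cc2n1`. The azetidine ring with its carboxylic acid, the methylene link from its nitrogen to the fluorine-bearing benzene ring, and the benzothiazole all keep their connections. Now find the carbonyl carbon C2 on the benzothiazole at C7. It carries O4 and also N6, which belongs to a five-membered ring holding one sulfur atom. Ring carbon C3 stands between N6 and that sulfur, and ring carbon C5 stands on the other side of N6. The moving part is C2-N6. What happens here is a rotation about the bond from carbon to nitrogen of a tertiary amide. What sets the two forms apart? Before the turn C5 stands on the side of O4, and after the turn C3 does. The source of both energies and geometries is a neural network potential named OrbMol v2.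

The forecaster began at the amide bond, where the ring nitrogen's lone pair feeds the carbonyl, and reasoned that turning it broke that overlap and left N6 pyramidal at the top. A five-membered ring on nitrogen argued for good donation and a fairly high barrier, yet the sulfur on C3 seemed to compete for the lone pair, weakening the amide and stabilising the pyramidal top. The aryl group on C2 looked twisted out of the carbonyl plane by the ring methylene on its side, and it was judged to donate little, though still enough to bring the barrier beneath that of simple alkyl amides. The mildly electron-poor benzothiazole core counted as a small push upward, since it made the carbonyl more demanding of the nitrogen's lone pair. With nothing around the molecule to stabilise its polar starting form, the forecaster settled on a modest barrier and on two rotamers about equal in energy. The axis was pictured stretching until it resembled a true single bond to a pyramidal nitrogen.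

The scale is gas-phase electronic energy, from the starting form. The whole turn costs an 11.9 kcal/mol barrier. The barrier comes from one starting conformer. The guess for the barrier, 14.0 kcal/mol, lay 2.1 kcal/mol too high. End minus start is 0.8 kcal/mol, too little to call one the lower. How far does the axis stretch? At the saddle point C2-N6 measures 1.45 Å; it is 1.38 Å before the turn and 1.38 Å after the turn. The forecast of 1.45 Å for the axis at the saddle point met the computed value. What happens at the nitrogen? The sum of the three bond angles at N6 moves from 349° through about 335° at the transition state to 351°. Now follow the ring carbons on either side of N6. Before the turn the torsion O4-C2-N6-C5 is about -5°, at the transition state 60°, after the turn about 150°. The dihedral angle O4-C2-N6-C3 reads -62° in the transition structure, against about -145° before the turn and about 5° after the turn. At the saddle point both groups on N6 lean toward O4, one on each face of the carbonyl plane. What does the aryl side do? C7-C2 turns as well on the way. The twist about C7-C2 (zero when flat) reads about 0° at the saddle, against about 40° before the turn and about 40° after the turn. And the carbonyl itself? C2-O4 is 1.22 Å before the turn, 1.21 Å at the saddle point and 1.22 Å after the turn. The potential aims to copy ωB97M-V with def2-TZVPD. C2-C7 stands at 1.49 Å at the saddle, against 1.50 Å before the turn and 1.50 Å after the turn. Only one of the two paths over the top was calculated.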